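`CC(C)(c1cccc(Cl)c1)[C:2]#[CH:6].C[S:4][OH:1]>>CC(C)(c1cccc(Cl)c1)[C:2](=[CH2:6])[S@@:4](C)=[O:1]`

`CCC(C)(C)[C:2]#[CH:6].C[S:4][OH:1]>>CCC(C)(C)[C:2](=[CH2:6])[S@:4](C)=[O:1]`

Read from left to right, both reactions drawn here are of one class: each is a syn addition of a sulfenic acid to an alkyne over five centres, giving the vinyl sulfoxide.

The single change between the two structures lies in one substituent of the alkyne: the 3-chlorophenyl member carries a 3-chlorophenyl group at the place where the ethyl member carries an ethyl group. This group stands on a quaternary carbon that also bears two methyl groups and is bonded to the alkyne carbon C2. One carbon therefore lies between the changed group and C2, and that quaternary carbon neither gains nor loses a bond. In both members the alkyne is terminal: C2 is its inner carbon, and C6 is its end carbon, with one hydrogen. The second molecule is the same in both reactions, methanesulfenic acid, in which S4 carries a methyl group and the hydroxyl oxygen O1, and O1 carries H1. Two bonds form and one breaks. O1-H1 breaks, and H1 ends on the end carbon, where C6-H1 forms. C2-S4 forms at the inner carbon. C6-C2 drops from a triple to a double bond. O1 stays on S4 and is drawn doubly bonded to it in the product. The products are vinyl sulfoxides: S4 bears its methyl group, O1 and C2, while C6 is a methylene end with two hydrogens. Each product keeps its changed group on the quaternary carbon.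

Both kinds of energy rest on the geometries computed at B3LYP-D3(BJ)/def2-SVP, and the harmonic frequencies are computed there too; both members' barriers are counted from the separated molecules; which barrier is the lower is said only for gaps over 1.0 kcal/mol; every barrier below is computed at B3LYP-D3(BJ)/def2-SVP in the gas phase; the free energies are for 298.15 K, each molecule taken as an ideal gas at 1 atm; the free energy, unlike the electronic energy, counts that two separate molecules give up free motion to reach one saddle point.

The 3-chlorophenyl member comes to a barrier of 3.2 kcal/mol in electronic energy, the ethyl member to one of 6.5 kcal/mol; between the two lies a gap of 3.3 kcal/mol, the 3-chlorophenyl member being the lower.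

In free energy one finds a barrier of 15.8 kcal/mol for the 3-chlorophenyl member and of 17.2 kcal/mol for the ethyl member, a gap of 1.4 kcal/mol with the 3-chlorophenyl member as the lower.

The change from electronic energy to free energy moves the 3-chlorophenyl member's barrier by +12.6 kcal/mol and the ethyl member's by +10.7 kcal/mol; the ethyl member's barrier less the 3-chlorophenyl member's makes a gap of +3.3 kcal/mol before the change and of +1.4 kcal/mol after, a move of 1.9 kcal/mol.

Over 274 counted pairs, made of 197 reactions of this class, barriers move by 10.3 kcal/mol in the median, gaps by 0.3 kcal/mol, each taken without its sign; in eight of ten pairs the gap moves by 0.7 kcal/mol at most; counted over the 119 pairs whose gap is called in electronic energy: the same order in free energy in 101, the other order in none, too close to call in 18; the count takes in this pair too.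

If a further pair of this class is in question, carry the gap over from electronic energy to free energy unchanged and allow 0.7 kcal/mol, which covers eight cases of ten; a single barrier is another matter: its median move, 10.3 kcal/mol, is at least twice the gap's, 0.3 kcal/mol; none of these numbers says how accurate the harmonic treatment is.

The gap of this pair moves by 1.9 kcal/mol, which lies beyond the 0.7 kcal/mol that covers eight cases of ten; the 3-chlorophenyl member has the lower barrier in electronic energy and in free energy alike: the order holds.

How often such an estimate holds was counted on some computed cases of the class; for further cases it may hold less often.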